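Start with the groups this drawing puts on the reacting atoms: `C[Si](C)(C)O[C:3]1=[CH:7][O:4][C:2]1(C)C>>C[Si](C)(C)O[C:3](=[C:2](C)C)[CH:7]=[O:4]`. The step drawn here, read from left to right, is a four-electron ring opening of a 2H-oxete. On the left-hand side, the molecule is a four-membered ring made up of C2, C3, C7 and O4. C2 carries two methyl groups and is bonded to both O4 and C3. C3 carries a trimethylsilyloxy group, an oxygen bearing a silicon with three methyl groups, and is double-bonded to C7. C7 carries one hydrogen and is singly bonded to the ring oxygen O4. On the right-hand side stands an open-chain aldehyde, with C7 as its carbonyl carbon and O4 as its carbonyl oxygen. C7 is attached to C3, the carbon with the trimethylsilyloxy group, and C3 is double-bonded to C2, the carbon with the two methyl groups. No pair of atoms is newly joined on the product side. O4-C2 breaks, and that is the one bond that is gone. O4-C7 rises to a double bond. C3-C2 rises to a double bond. C7-C3 drops to a single bond. All energies are electronic energies in the gas phase; reaction energies are differences between the reactant and the product, each at its lowest located minimum; the geometries come from B3LYP-D3(BJ)/def2-SVP and stay the same at both levels. This step's reaction energy reads -31.6 kcal/mol at B3LYP-D3(BJ)/def2-SVP and -25.3 kcal/mol at ωB97M-V/def2-TZVP; that is a shift of +6.3 kcal/mol. Over 319 counted steps of this class, the shift has its median at +4.3 kcal/mol; +2.6 kcal/mol to +5.8 kcal/mol holds eight of ten; this step, one of those counted, lies over that span. For a further step in this class, the estimate of the reaction energy at ωB97M-V/def2-TZVP is the value at B3LYP-D3(BJ)/def2-SVP plus 4.3 kcal/mol, with a margin of 1.7 kcal/mol, as far as that span reaches from the median; such a margin covers the move from one level to the other and says nothing of the error left at the second. This step by the rule: -31.6 kcal/mol plus 4.3 kcal/mol comes to -27.3 kcal/mol; the value computed at ωB97M-V/def2-TZVP is -25.3 kcal/mol; the two values lie 2.0 kcal/mol apart, outside the margin.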